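Let's begin with what the forecaster could see, and what it could not. It could see the structures and which bonds change, and it could see no number from any calculation. You have the same view now, so take a look at the step: `c1c(C)[c:3]([cH:7][cH:5]c1Cn1cnc2c1nc(nc2N(C)C)C(F)(F)F)OC.[CH3:1]>>C(c1nc2n(cnc2c(N(C)C)n1)CC1=CC(=[C:3]([C@@H:7]([CH:5]1)[CH3:1])OC)C)(F)(F)F`

The drawing shows an addition of a small carbon radical to a carbon of a six-membered aromatic ring.

What can you read off the drawing? The substrate has a ring carbon, C7, that carries a hydrogen and is bonded to C5 and to C3. C3 bears the methoxy group. What forms? C7-C1 forms, joining C7 to the carbon of the methyl radical. In the product C7 carries its hydrogen and the new methyl group, and C5 is drawn as the radical centre.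

So what would someone with only this in view say? The forecaster reasoned that a methyl radical is nearly neutral, so polar effects should be small. It thought the oxygen might ease the addition slightly. It reasoned, mistakenly, that spin at the positions bearing the ring methyl group and the benzylic substituent should give small stabilisation at the saddle point; both positions are meta to C7, and the spin spreads instead to the ortho and para carbons. The forecaster expected the electron-poor ring system beyond the methylene link to be insulated from the reaction. The forecaster judged C7 open to attack. The forecaster reasoned from methyl addition to plain benzene and expected a lower barrier here, given the mild activation it had assumed. The forecaster expected an early transition state, and it expected the forming bond to be long there.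

Now to the calculation, and note the setting: gas-phase electronic energy, with barriers measured from the isolated molecules. The origin of energies and coordinates is a neural network potential named OrbMol v2.

How high is the climb? The computation yields a 9.4 kcal/mol barrier. The blind guess of 7.5 kcal/mol for the barrier came out 1.9 kcal/mol too low. A single initial conformer stands behind the barrier.

And how do the two sides compare? Between them stands a reaction energy that comes to -14.9 kcal/mol between the separate, relaxed molecules of the two sides.

Next, look at the two ring bonds at the attacked carbon. The ring offers a C7-C5 distance of 1.39 Å in the path's first minimum and a C3-C7 distance of 1.39 Å at the path's start. Next come a C7-C5 distance of 1.42 Å at the saddle and a C3-C7 distance of 1.41 Å at the saddle. Then you find C7-C5 of length 1.50 Å at the end of the path and a C3-C7 distance of 1.50 Å at the path's product end.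

And the new bond? The optimised structures give C7-C1 measuring 1.55 Å in the path's last minimum and a C7-C1 distance of 2.16 Å at the transition state. The forecast of 2.30 Å for C7-C1 was 0.14 Å too long. The potential was fitted to ωB97M-V with def2-TZVPD. The energy of the separated reactants was raised by four tenths of a kcal/mol, a shift fitted to DFT on steps of this kind.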